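`C[CH2:3][OH:8].COC[C:4](C(C)C)=[O:2]`

Two groups flank the carbonyl carbon C4 of the ketone `COC[C:4](=[O:2])C(C)C`: an isopropyl group and a methoxymethyl group, whose methylene carbon bears the ether oxygen. O2 is double-bonded to C4. In the alcohol `C[CH2:3][OH:8]`, C3 bears a methyl group, a hydrogen, H3 and the hydroxyl oxygen O8, and O8 bears H8. As drawn, the step reads `C[CH2:3][OH:8].COC[C:4](C(C)C)=[O:2]>>C[CH:3]=[O:8].COC[C@@H:4](C(C)C)[OH:2]`. As drawn, from left to right, this step is an uncatalysed transfer of two hydrogens from an alcohol to a carbonyl group. Two bonds form, H3-C4 and H8-O2, and two break, H3-C3 and O8-H8. C3-O8 rises to a double bond in the aldehyde `CC=O`, and C4-O2 drops to a single bond in the alcohol `COC[C@H](O)C(C)C`.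

The forecaster reasoned that no metal or base would lower the cost of this step. The forecaster pictured one cyclic passage with H3 moving as a hydride and H8 as a proton, so a single stage should result. The forecaster judged the aldehyde to be a less stable carbonyl compound than the ketone, so the step should be uphill and its transition state late. The forecaster reasoned that proton motion between two oxygens would be easy, so the change at H8-O2 should run ahead of the change at H3-C3.

Unless something else is named, barriers are counted from the complex of the two partners and given in electronic energy, in the gas phase, at B3LYP-D3(BJ)/def2-SVP. By bond order is meant the Wiberg bond order in the IAO basis. In the calculation the atoms to watch on the climb are H3, C4, H8 and O2: 23% into the stretch of the path in which the bonds change, the electronic energy at B3LYP-D3(BJ)/def2-SVP in the gas phase stands at 17.6 kcal/mol above the complex of the two partners; H3-C4 is 1.73 Å long (bond order 0.09), H8-O2 is 1.52 Å long (0.15), H3-C3 is 1.11 Å long (0.84), O8-H8 is 0.98 Å long (0.72).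

Where does the transition state lie? The transition state is reached at 51% of the stretch of the path in which the bonds change. The blind forecast that the transition state would be late does not hold: early or late is judged here by the bond orders: on average the four forming and breaking bonds have come 51% of their way at the transition state (early under 40%, late over 60%), which makes it central; the place on the way, in per cent of the stretch, is a second measure.

How high is the climb? The calculation arrives at a barrier of 35.8 kcal/mol above the complex of the two partners, in electronic energy at ωB97M-V/def2-TZVP//B3LYP-D3(BJ)/def2-SVP in the gas phase. Beside it stands a barrier of 31.8 kcal/mol above the complex of the two partners, in electronic energy at B3LYP-D3(BJ)/def2-SVP in the gas phase. The blind forecast of 34.0 kcal/mol for the barrier in electronic energy above the complex of the two partners at B3LYP-D3(BJ)/def2-SVP in the gas phase was 2.2 kcal/mol too high.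

Do H3-C4 and H8-O2 change together? Along the path H8-O2 and H3-C4 change together. H8-O2 reaches half of its change at 50% of the stretch of the path in which the bonds change, and H3-C3 reaches half of its change at 51% of that stretch. The blind forecast that H8-O2 would change before H3-C3 along the path stays open: the calculation does not settle it. For the shape of the path, the forecast that the path would run in one stage holds: the path runs in one stage.

On the descent the bonds to look at are H3-C3 and O8-H8: 75% into the stretch of the path in which the bonds change, the electronic energy at B3LYP-D3(BJ)/def2-SVP in the gas phase stands at 20.5 kcal/mol above the complex of the two partners; H3-C4 is 1.12 Å long (bond order 0.80), H8-O2 is 0.99 Å long (0.72), H3-C3 is 1.67 Å long (0.12), O8-H8 is 1.53 Å long (0.15). The point at 75% of that stretch is not the path's end: its energy stands 17.3 kcal/mol above the minimum at the product end of the path. The calculation finds a reaction energy that comes to 3.2 kcal/mol between the minima at the two ends of the path, in electronic energy at B3LYP-D3(BJ)/def2-SVP in the gas phase.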